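`C[C@@:4]12CC[C@@H:9]([N:5]=[N:7]1)[N:8]=[N:3]2>>C[C:4]1=[N:7][N:5]=[CH:9]CC1.[N:8]#[N:3]`

`CCS[C@H]1C[C@@H:9]2[N:5]=[N:7][C@@:4]1(C)[N:3]=[N:8]2>>CCS[C@H]1C[CH:9]=[N:5][N:7]=[C:4]1C.[N:8]#[N:3]`

Each of the two reactions drawn here, read from left to right, is a retro-Diels-Alder loss of dinitrogen from the bridged adduct of an azine and an alkene or allene.

What stays the same: the hydrogen member and the ethylthio member share one bridged skeleton, with bridgeheads C4 and C9 tied by three two-atom bridges. Two of those bridges are nitrogen-nitrogen double bonds, N3-N8 and N5-N7. N3 sits on C4 and N8 on C9; N7 sits on C4 and N5 on C9. The third bridge is all carbon. C4 carries a methyl group, C9 a hydrogen.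

Same bond changes in both members: C4-N3 breaks, N8-C9 breaks, and no new bond forms between separate atoms. N3 and N8 leave as dinitrogen, with N3-N8 rising to a triple bond. In what stays behind, C4-N7 rises to a double bond, C9-N5 rises to a double bond, and N5-N7 drops to a single bond.

The one change: the ethylthio member has an ethylthio group on the carbon of the all-carbon bridge bonded directly to C4, where the hydrogen member has a hydrogen. So the group sits next to a reacting atom, and its own carbon keeps its bonds as drawn.

Products: dinitrogen, plus a six-membered ring of four carbons and two nitrogens with two carbon-nitrogen double bonds. In the ethylthio member, the ethylthio group stays on that ring.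

No lower barrier is named where the two lie within 1.0 kcal/mol; either member's barrier starts from the reactant at its lowest located minimum; one set of geometries, from the gas phase, serves both media; the barriers are given in electronic energy, all of them at B3LYP-D3(BJ)/def2-SVP. In the gas phase the barrier is 9.8 kcal/mol for the hydrogen member and 10.9 kcal/mol for the ethylthio member; the gap is 1.1 kcal/mol, and the lower barrier is the hydrogen member's. For the hydrogen member the barrier in a conductor-like polarizable continuum model of toluene is 9.9 kcal/mol, for the ethylthio member it is 10.5 kcal/mol; the gap, 0.6 kcal/mol, is too close to call. The barriers move by +0.1 kcal/mol for the hydrogen member and by -0.4 kcal/mol for the ethylthio member between the gas phase and the conductor-like model of toluene; the gap, the ethylthio member's barrier less the hydrogen member's, goes from +1.1 kcal/mol to +0.6 kcal/mol: a move of 0.5 kcal/mol. For the 416 pairs counted in this class, which 385 reactions make up, 1.0 kcal/mol is the median size of a barrier's move and 0.1 kcal/mol that of a gap's; eight of ten gaps move by 0.2 kcal/mol or less; 71 of the pairs have a gap that is called in the gas phase: in the conductor-like model of toluene the order is kept in 58 of these, turned round in none and too close to call in 13; this pair is among those counted. When a further pair of the class is taken up, take the gap in the gas phase as the estimate of the gap in the conductor-like model of toluene, usually to within 0.2 kcal/mol; the barriers themselves move at least twice as far: 1.0 kcal/mol in the median against 0.1 kcal/mol; these numbers are on the change of medium alone, not on how true the continuum model is. For this pair the gap's move is 0.5 kcal/mol: beyond the 0.2 kcal/mol that covers eight cases of ten; the order of the two is called in the gas phase and too close to call in the conductor-like model of toluene.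

How often such an estimate holds was counted on some computed cases of the class; for further cases it may hold less often.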